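Let us begin with what the forecaster could see, and what not. It had the two reactants, `[CH2:2]=[CH2:9]` and `N[CH:4]([CH:8]=O)[CH2:3]O`, the two products, `O=[CH:8][CH2:9][CH3:2]` and `N/[CH:4]=[CH:3]/O`, and the list of bonds that change. It had no energy, no length and no bond order. You can read the same drawings yourself. C2-H3 forms and C9-C8 forms. H3-C3 breaks and C8-C4 breaks. C3-C4 rises to a double bond, and C9-C2 drops to a single bond. How many atoms take part? Six of them, H3, C2, C9, C8, C4 and C3, and they make up a ring at the transition state.

What did the forecaster make of this? The forecaster reasoned that a six-electron shift around such a ring would be allowed on heating. It expected a high cost all the same, since a carbon-carbon bond and a carbon-hydrogen bond would have to give way in one stroke. The forecaster thought that the amino and hydroxyl groups would feed the growing double bond and soften the cost somewhat. The forecaster argued that ethylene offers no polar handle, so the new bonds would have to be made by nearness alone. On geometry, it expected the hydrogen to sit close to its new carbon, while the new carbon-carbon contact should be the longer one. The forecaster judged that making and breaking would be about even and that the energy change would be small, so it expected a central transition state.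

Now to the saddle point itself. Where do the four atoms pairs stand? The calculation gives C2-H3 at 1.31 Å and C9-C8 at 1.79 Å and H3-C3 at 1.33 Å and C8-C4 at 1.66 Å at the transition state. A word on terms before we go on: by bond order is meant the Wiberg bond order in the IAO basis, by charge the IAO charge, at B3LYP-D3(BJ)/def2-SVP on the data set's geometries. For the two new bonds, the bond order of C2-H3 at the transition state, 0.48, is smaller than that of C9-C8, 0.64. For the two bonds of the reactant that are given up, the bond order of H3-C3 at the transition state, 0.45, is smaller than that of C8-C4, 0.77. How far has each come? On the hydrogen's two bonds: C2-H3 has made 50% of its change in bond order at the transition state, and H3-C3 has made 52% of its change in bond order. On the formyl carbon's two bonds: C9-C8 has made 64% of its change in bond order, and C8-C4 has made 20% of its change in bond order. On the whole, then, making runs ahead of breaking, whereas the forecaster had expected them to be about even. As an average, the four forming and breaking bonds have made 46% of their change in bond order on average.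

Next come the energies, and you need the convention for them: unless something else is named, an energy here is an electronic energy at B3LYP-D3/TZVP in the gas phase, and a barrier is counted from the separate reactants, each as the data set optimised it on its own. Bond orders and charges are ours, at B3LYP-D3(BJ)/def2-SVP on the geometries of the RGD1 data set; the energies are that set's own, at B3LYP-D3/TZVP; the set assigned the saddle point to this reaction with a trained classifier, and it reports no path followed from it at a DFT level. How high is the climb? The calculation gives a barrier of 53.2 kcal/mol in electronic energy at B3LYP-D3/TZVP in the gas phase (above the separate reactants, each as the data set optimised it on its own). Between the two sides it gives a -6.3 kcal/mol reaction energy in electronic energy at B3LYP-D3/TZVP in the gas phase (between the molecules of the two sides, each as the data set optimised it on its own). For the way back it gives a 59.5 kcal/mol reverse barrier in electronic energy at B3LYP-D3/TZVP in the gas phase (above the separate products, each as the data set optimised it on its own).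

Now the verdicts, item by item. On the barrier: the blind forecast of 42.0 kcal/mol for the barrier in electronic energy at B3LYP-D3/TZVP in the gas phase (above the separate reactants, each as the data set optimised it on its own) was 11.2 kcal/mol too low. On the hydrogen's new bond: the blind forecast of 1.40 Å for C2-H3 at the transition state was 0.09 Å too long, which counts as a hit. On the new carbon-carbon bond: the forecast of 2.10 Å for C9-C8 was 0.31 Å too long. On the position of the transition state: the blind forecast that the transition state would be central holds: the transition state is central. A second calculation, at the more reliable ωB97M-V/def2-TZVP//B3LYP-D3(BJ)/def2-SVP and with each molecule at its lowest located minimum, gives this step a forward barrier of 63.3 kcal/mol.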